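Reactant end of the path, every bond still as drawn, nothing moved yet. The step reads `C[C@]1(C(F)(F)F)C[C@@H:8]2[N:1]=[N:5][C@H:7]1[CH:9]=[N:3]2>>C[C@]1(C(F)(F)F)C[CH:8]=[N:3][CH:9]=[CH:7]1.[N:5]#[N:1]`.

The step drawn here, read from left to right, is a retro-Diels-Alder loss of dinitrogen from the bicyclic adduct of an azine and an alkene.

Walking the left-hand skeleton for later use: it is a bicycle with eight ring atoms. C7 and C8 are the bridgeheads, and three two-atom bridges join them. One bridge is N5 and N1, linked by a nitrogen-nitrogen double bond, with N5 on C7 and N1 on C8. The second is C9 and N3, linked by a carbon-nitrogen double bond, with C9 on C7 and N3 on C8. The third is all carbon: an unlabelled quaternary carbon on C7 and an unlabelled methylene on C8.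

What sits where matters for reading this step. C7, C8 and C9 each carry one hydrogen and no other substituent, and N3 carries nothing. The substituents are on the quaternary carbon, which bears a methyl group and a trifluoromethyl group. That carbon is a direct neighbour of C7. C8 has the methylene as its neighbour instead. The two bridgeheads therefore differ as drawn: one is flanked by the doubly substituted carbon, the other by a plain methylene. In the reactant, C7 and C8 are both stereocentres, as is the quaternary carbon.

Now the change itself. Two bonds break, C7-N5 and N1-C8, and no new bond joins atoms that were apart. The N5-N1 unit comes away as dinitrogen, and N5-N1 rises to a triple bond. What remains is a single six-membered ring: N3, C8, the methylene, the quaternary carbon, C7 and C9. In that ring, C8-N3 rises to a double bond and C7-C9 rises to a double bond, while N3-C9 drops to a single bond. So the carbon-nitrogen double bond of the reactant has moved over by one position, from N3-C9 to C8-N3. C7 and C8 each end up in a double bond with one hydrogen. The quaternary carbon keeps its methyl and trifluoromethyl groups and stays a stereocentre in the ring, between the methylene and C7.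

How far a bond has come means the share that it has made of its change in Wiberg bond order between the path's two ends; energies are electronic, at B3LYP-D3(BJ)/def2-SVP, in the gas phase, counted from the minimum at the reactant end of the path. The barrier comes to 7.7 kcal/mol, the reaction energy to -33.8 kcal/mol. The saddle point in numbers: C7-N5 1.88 Å (bond order 0.55) and N1-C8 1.79 Å (bond order 0.59). The 376 steps of its class, computed alike, have a median of 39% for how far the two breaking bonds have come at the saddle point, and eight of ten lie between 36% and 42%; here it is 39% on the mean: this step lies inside that span. Halved at the median of their reaction energies, -35.3 kcal/mol, these steps show a median of 38% at the saddle points of the more downhill half and of 39% in the other half: within a point of each other: in this class the two halves do not part; this step is of the less downhill half. Beside two other classes computed alike, from the most downhill on, each with its median reaction energy and the median of how far the bonds have come at its saddle points: this step's own class, 376 steps: -35.3 kcal/mol, 39%; 30 steps of the kind a gas-phase four-centre addition of a single alcohol molecule across the carbonyl group of a ketene: -10.6 kcal/mol, 49%; 381 steps of the kind a [1,7]-sigmatropic hydrogen shift: -0.7 kcal/mol, 50%. Within 3 points of the median of this step's class: there lie eight of ten or more of its steps, and so much a next step of the class has to allow for.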